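The drawn reaction is `[CH2:1](c1ccc(cc1)C)c1oc2c(cc(cc2)S(CC)(=O)=O)n1.c12C(=O)[N:9](C(c1cccc2)=O)[O:7]>>S(c1ccc2oc([CH:1]c3ccc(cc3)C)nc2c1)(CC)(=O)=O.[OH:7][N:9]1C(c2c(cccc2)C1=O)=O`. On the left, C1 is a methylene carbon joined to a para-tolyl ring and to the oxazole part of a benzoxazole, whose benzene ring carries an ethylsulfonyl group. The phthalimide oxyl has its radical centre at O7, which is bonded to the imide nitrogen N9. On the right, the former H1 is bonded to O7, and C1 carries one hydrogen. C1-H1 breaks and H1-O7 forms. This is a hydrogen atom transfer to the phthalimide N-oxyl radical.

The forecaster was given the structures, the changing bonds, the method and what was asked, but no number. The forecaster reasoned that the radical at C1 would be delocalised over both aromatic systems, and that the breaking bond would be weak. The forecaster judged that the oxygen-hydrogen bond of the hydroxy imide would be somewhat stronger, so it expected a mildly downhill step. The forecaster pictured the oxyl as electrophilic and thought that partial charge transfer from the substrate to the oxygen would help the transition state. The forecaster reasoned that the ethylsulfonyl group would make the benzoxazole electron-poor and would work against this polar stabilisation. It judged the substrate a somewhat mismatched partner, with a barrier that should exceed that of an electron-rich diarylmethane. The loss of carbon-hydrogen stretching zero-point energy should pull the free energy barrier down, and entropy should push it up slightly. For the geometry, the forecaster inferred a close to central transition state from a nearly thermoneutral step. It assumed equal bond progress on both sides of the hydrogen. It reasoned that the oxygen-hydrogen distance should be slightly the shorter of the two, because an oxygen-hydrogen bond should be intrinsically shorter than a carbon-hydrogen bond.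

For the energies, the zero is the partners' complex, in gas-phase free energy (Grimme's treatment of low modes, 1 atm and 298 K). Both energies and geometries were produced by the neural network potential OrbMol v2. The potential approximates ωB97M-V with def2-TZVPD. The electronic energies were corrected by a small network taught on like steps at the potential's target DFT level. The hydrogen transfer comes with an energy of reaction of -2.0 kcal/mol between the two end minima, with the products together as one complex. For the transition state, the calculation shows a barrier that comes to 17.8 kcal/mol. The blind guess of 12.0 kcal/mol for the barrier came out 5.8 kcal/mol too low. The barrier starts from one arrangement and conformer of the partners, and a lower one may exist.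

Turning to the structures, the imide side of the radical centre shows N9-O7 at 1.25 Å at the reactant end of the path, N9-O7 at 1.31 Å at the saddle and N9-O7 at 1.37 Å at the path's end. At the carbon, the optimised geometries have C1-H1 of length 1.09 Å at the start of the path, beside C1-H1 measuring 1.32 Å at the transition state. The forecast of 1.28 Å for C1-H1 proved 0.04 Å too short. On the oxygen side, the computed structures have H1-O7 measuring 0.97 Å at the end of the path, beside H1-O7 at 1.24 Å at the transition state. The guess of 1.22 Å for H1-O7 turned out 0.02 Å too short. The correction enters the electronic energy only, and the thermal terms are the potential's own.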